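`C[C:1]1=[CH:4][CH:7]=[C:9](C#N)[CH2:6][S:10](=O)(=O)[CH2:3]1`

In this seven-membered ring, two methylene carbons, C3 and C6, flank the sulfonyl sulfur S10, which carries two oxygens. C3 is bonded to C1, the ring carbon that bears the methyl group. C6 is bonded to C9, the ring carbon that bears the cyano group. The ring holds two double bonds, C4-C1 and C9-C7, and C4 and C7 are joined to each other by a single bond. The step as drawn is `C[C:1]1=[CH:4][CH:7]=[C:9](C#N)[CH2:6][S:10](=O)(=O)[CH2:3]1>>C[C:1](/[CH:4]=[CH:7]\[C:9](C#N)=[CH2:6])=[CH2:3].O=[S:10]=O`.

The step drawn here, read from left to right, is a cheletropic loss of sulfur dioxide from a 2,7-dihydrothiepine 1,1-dioxide to a hexa-1,3,5-triene whose middle double bond is cis along the chain.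

Read from the structures, C6-S10 and C3-S10 break, and S10 leaves with its oxygens as `O=S=O`. C6-C9, C7-C4 and C1-C3 each rise to a double bond, while C9-C7 and C4-C1 each drop to a single bond. Two questions are open. How high does the saddle point of this step lie above the reactant, and how much energy separates the two sides? And how far do these numbers differ from level to level? The saddle point and the minima on both sides were optimised at B3LYP-D3(BJ)/def2-SVP in gas phase, and every other level discussed here is a single point on those structures. This discussion concerns these levels and this one saddle point; it gives the numbers of each level and ranks none.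

Unless the sentence names something else, read every energy as electronic energy at B3LYP-D3(BJ)/def2-SVP in the gas phase and every barrier as measured from the reactant at its lowest located minimum. On that footing the step has a barrier of 21.0 kcal/mol in electronic energy above the reactant at its lowest located minimum at B3LYP-D3(BJ)/def2-SVP in the gas phase. For its two sides the calculation finds a 19.8 kcal/mol reaction energy in electronic energy between the separate, relaxed molecules of the two sides at B3LYP-D3(BJ)/def2-SVP in the gas phase.

The first change is one of basis set alone. Here the step has a barrier of 23.4 kcal/mol in electronic energy above the reactant at its lowest located minimum at B3LYP-D3(BJ)/6-31G(d)//B3LYP-D3(BJ)/def2-SVP in the gas phase. The same single points yield a 22.3 kcal/mol reaction energy in electronic energy between the separate, relaxed molecules of the two sides at B3LYP-D3(BJ)/6-31G(d)//B3LYP-D3(BJ)/def2-SVP in the gas phase. Going from B3LYP-D3(BJ)/def2-SVP to B3LYP-D3(BJ)/6-31G(d)//B3LYP-D3(BJ)/def2-SVP, in electronic energy in the gas phase, raises the barrier, counted from the reactant at its lowest located minimum, by 2.4 kcal/mol.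

For the next level the basis set stays and the dispersion term goes. The step now has a barrier of 22.3 kcal/mol in electronic energy above the reactant at its lowest located minimum at B3LYP/6-31G(d)//B3LYP-D3(BJ)/def2-SVP in the gas phase. Its two sides stand at a 13.5 kcal/mol reaction energy in electronic energy between the separate, relaxed molecules of the two sides at B3LYP/6-31G(d)//B3LYP-D3(BJ)/def2-SVP in the gas phase. Going from B3LYP-D3(BJ)/def2-SVP to B3LYP/6-31G(d)//B3LYP-D3(BJ)/def2-SVP, in electronic energy in the gas phase, raises the barrier, counted from the reactant at its lowest located minimum, by 1.3 kcal/mol.

Then the basis set of the geometry's own level returns, with another functional. That single point gives the step a barrier of 29.1 kcal/mol in electronic energy above the reactant at its lowest located minimum at PBE0-D3(BJ)/def2-SVP//B3LYP-D3(BJ)/def2-SVP in the gas phase. For the two sides there is a 30.9 kcal/mol reaction energy in electronic energy between the separate, relaxed molecules of the two sides at PBE0-D3(BJ)/def2-SVP//B3LYP-D3(BJ)/def2-SVP in the gas phase. Going from B3LYP-D3(BJ)/def2-SVP to PBE0-D3(BJ)/def2-SVP//B3LYP-D3(BJ)/def2-SVP, in electronic energy in the gas phase, raises the barrier, counted from the reactant at its lowest located minimum, by 8.1 kcal/mol.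

The remaining level differs from the geometry's own in functional and in basis set alike. The step has a barrier of 34.7 kcal/mol in electronic energy above the reactant at its lowest located minimum at M06-2X/def2-TZVP//B3LYP-D3(BJ)/def2-SVP in the gas phase. The two sides are separated by a 25.8 kcal/mol reaction energy in electronic energy between the separate, relaxed molecules of the two sides at M06-2X/def2-TZVP//B3LYP-D3(BJ)/def2-SVP in the gas phase. Going from B3LYP-D3(BJ)/def2-SVP to M06-2X/def2-TZVP//B3LYP-D3(BJ)/def2-SVP, in electronic energy in the gas phase, raises the barrier, counted from the reactant at its lowest located minimum, by 13.7 kcal/mol.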